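Both paths start from the same open chain, `C/[CH:1]=[C:7](\O)[CH:3]=[C:6](N)N`. Its reacting carbons run C1, C7, C3, C6. C1 carries a methyl group and one hydrogen, C7 carries the hydroxyl group, C3 carries one hydrogen, and C6 carries two amino groups. The chain is drawn with double bonds C7-C1 and C6-C3 and a single bond C7-C3 between them. C1 and C6 are the two ends of this four-carbon unit, and joining them closes a ring of four carbon atoms.

The bond changes are the same on both paths. C6-C1 forms. C7-C1 drops to a single bond. C7-C3 rises to a double bond. C6-C3 drops to a single bond. In each transition state the reacting atoms form a ring of four atoms. The whole change on path 2 is written as `C/[CH:1]=[C:7](\O)[CH:3]=[C:6](N)N>>C[C@@H:1]1[C:6](N)(N)[CH:3]=[C:7]1O`.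

Is there, then, a fork? In the ring, C1 becomes a carbon with four different neighbours: the methyl group, a hydrogen, C6 and C7. C6 keeps its two amino groups. Path 2 ends in `C[C@H:1]1[C:7](O)=[CH:3][C:6]1(N)N`, drawn with a defined configuration at C1. Path 1 ends in `C[CH:1]1[C:7](O)=[CH:3][C:6]1(N)N`, drawn with the same connectivity and with the configuration at C1 left open. The two paths go by their names alone; no bond sets them apart. They are one and the same reaction, which gives both enantiomers, and any gap between their numbers comes only from the shapes of the structures computed, not from the hand or stereo mark drawn.

Three questions are open. How high is each barrier from the common starting minimum? Where along the path does each transition state lie? Do the two ring-closing ends, C1 and C6, carry different charges in the two transition states?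

The energies need a convention: unless something else is named, an energy here is an electronic energy at ωB97M-V/def2-TZVP on geometries from B3LYP-D3(BJ)/def2-SVP in the gas phase, and a barrier is counted from the minimum at the reactant end of the path. The calculation finds that the barrier in electronic energy above the minimum at the reactant end of the path at ωB97M-V/def2-TZVP//B3LYP-D3(BJ)/def2-SVP in the gas phase on path 1, 43.9 kcal/mol, and that on path 2, 43.9 kcal/mol, are about the same. On the geometry's own method the calculation gives a barrier on path 2 of 43.5 kcal/mol in electronic energy above the minimum at the reactant end of the path at B3LYP-D3(BJ)/def2-SVP in the gas phase. For the other member it gives a barrier on path 1 of 43.5 kcal/mol in electronic energy above the minimum at the reactant end of the path at B3LYP-D3(BJ)/def2-SVP in the gas phase.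

What does ring closure cost between the two end minima? According to the calculation, the reaction energy in electronic energy between the minima at the two ends of the path at ωB97M-V/def2-TZVP//B3LYP-D3(BJ)/def2-SVP in the gas phase on path 1, 14.6 kcal/mol, and that on path 2, 14.6 kcal/mol, are about the same.

On the position of the saddle points, the calculation finds that the transition state is central in both paths.

The charges also need a definition: by bond order is meant the Wiberg bond order in the IAO basis, by charge the IAO charge, at B3LYP-D3(BJ)/def2-SVP. For the ends of the new bond the calculation finds that the two paths are about the same in the charge on C1 and the charge on C6, all at the transition state.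

The verdict rests on the gap between the barriers. By the calculation, the barrier in electronic energy above the minimum at the reactant end of the path at ωB97M-V/def2-TZVP//B3LYP-D3(BJ)/def2-SVP in the gas phase of path 2 and that of path 1 lie 0.0 kcal/mol apart, which counts as about the same, and since path 1 and path 2 are the same reaction, there is no winner to name.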